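How does a hydrogen travel from a methyl group to the nitrile carbon of this ylide, and how high is the climb?

Let us begin with the drawing: `CCC(=O)[C:2]([CH-:7][N+:9]#[C:4]C)=[C:10](C)[CH3:6]>>CCC(=O)/[C:2](=[CH:7]/[N:9]=[CH:4]/C)[C:10](C)=[CH2:6]`. On the left, C4 carries a methyl group and is triply bonded to N9, which bears the formal positive charge. N9 is joined to C7, which bears the formal negative charge. C7 is joined to C2, and C2 holds the ketone group with its ethyl chain. C2 is double-bonded to C10, which bears two methyl groups. One of these methyl carbons is C6, and H6 is attached to it.

As drawn, from left to right, this step is a [1,6] shift of hydrogen from a methyl group, cis to the dipole on the far carbon of the vinyl group, to the nitrile carbon of a C-vinyl nitrile ylide, giving a 2-azatriene.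

Now compare the two sides. H6-C4 forms and H6-C6 breaks. C6-C10 rises to a double bond, C2-C7 rises to a double bond, C10-C2 drops to a single bond, and C4-N9 drops to a double bond.

What do the two bonds to H6 look like at the saddle point? The optimised structure has lengths of 1.47 Å for H6-C4 and 1.28 Å for H6-C6 at the transition state. Charges are IAO charges and bond orders are Wiberg bond orders in the IAO basis, at B3LYP-D3(BJ)/def2-SVP.

How far has each bond changed by then? The breaking bond is H6-C6 with a bond order of 0.56 at the transition state, and the forming bond is H6-C4 with a bond order of 0.36. H6-C6 stands at 40% of its change in bond order, and H6-C4 stands at 38% of its change in bond order. H6-C6 and H6-C4 are about equally far along at the transition state. Along the carbon chain, the calculation finds C6-C10 with a bond order of 1.26 at the transition state and C2-C7 with a bond order of 1.25.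

Where does this point lie between the two ends? This is an early transition state, and along the path the bonds change in one stage.

What charge does the moving hydrogen carry? H6 has 0.14 e on H6 at the reactant end of the path and 0.13 e on H6 at the transition state.

That leaves your question about the climb. Energies are given in electronic energy at ωB97M-V/def2-TZVP//B3LYP-D3(BJ)/def2-SVP in the gas phase and a barrier is counted from the minimum at the reactant end of the path, unless something else is named. The calculation places the saddle point at a barrier that comes to 11.9 kcal/mol in electronic energy above the minimum at the reactant end of the path at ωB97M-V/def2-TZVP//B3LYP-D3(BJ)/def2-SVP in the gas phase.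

And where does the step end? It ends with a reaction energy of -27.7 kcal/mol in electronic energy between the minima at the two ends of the path at ωB97M-V/def2-TZVP//B3LYP-D3(BJ)/def2-SVP in the gas phase.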